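Notes to self on a pair that differs in one group. Reading the drawn reactants: the methyl member is `[H]/N=[C:9](N)/[C:8](=N/[H])[CH2:5][C:6](C)=O` and the hydroxy member is `[H]/N=[C:9](N)/[C:8](=N/[H])[CH2:5][C:6](=O)O`. In both, C5 is a methylene carbon sitting between C8, which carries an imine nitrogen, and the carbonyl carbon C6. C8 is bonded to C9, the amidine carbon with one imine nitrogen and one amino group. The varied group sits directly on C6, an atom that gives up one bond and takes on another. The written-out step for the methyl member is `[H]/N=[C:9](N)/[C:8](=N/[H])[CH2:5][C:6](C)=O>>N=[C:8]=[CH2:5].[H]/N=[C:9](\N)[C:6](C)=O`. Between reactant and product, C9-C6 forms, C5-C6 breaks and C9-C8 breaks. The reacting atoms C5, C6, C9 and C8 make a ring of four atoms at the transition state. The products are `C=C=N` in both members, plus `[H]/N=C(\N)C(C)=O` or `[H]/N=C(\N)C(=O)O`.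

What one would expect from the structures alone: the forecaster reasoned that C6 would be short of electron density at the saddle point, like an acylium carbon. It reasoned that the departing fragment should gather electron density and that C9 could donate only weakly to C6. The forecaster argued that an oxygen lone pair on C6 should feed that carbon, while a methyl group would do this only weakly. It mistakenly thought the two reactants would be stabilised alike, so that the effect should appear at the saddle point; in fact the hydroxy lone pair already stabilises the acid's carbonyl more than methyl does the ketone's. The forecaster expected the hydroxy member to have the barrier that lies below, by a clear margin.

Conventions before any energy: the level is B3LYP-D3/TZVP in the gas phase and the energies are given in electronic energy, unless something else is named; a barrier is counted from the reactant as the data set optimised it on its own. The energies are the RGD1 data set's own, at B3LYP-D3/TZVP; the set assigned each saddle point to its reaction with a trained classifier and reports no path followed from any of them at a DFT level; bond orders and charges are ours, at B3LYP-D3(BJ)/def2-SVP on the data set's geometries. Which member comes out where: the blind forecast that the hydroxy member would have the lower barrier does not hold: the barrier in electronic energy at B3LYP-D3/TZVP in the gas phase (above the reactant as the data set optimised it on its own) for the hydroxy member, 89.8 kcal/mol, is higher than that for the methyl member, 77.8 kcal/mol. The blind forecast of 3.0 kcal/mol for the gap by which the hydroxy member would lie below the other, both barriers taken in electronic energy at B3LYP-D3/TZVP in the gas phase (above the reactant as the data set optimised it on its own), came out 15.0 kcal/mol too large. Stated as the plain difference, the barrier in electronic energy at B3LYP-D3/TZVP in the gas phase (above the reactant as the data set optimised it on its own) of the hydroxy member lies 12.0 kcal/mol above that of the methyl member.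

Now the two saddle points, bond by bond. For the vocabulary: by bond order is meant the Wiberg bond order in the IAO basis, by charge the IAO charge, at B3LYP-D3(BJ)/def2-SVP on the data set's geometries. The group stands on C6. The bonds to ask about next are the two that involve that atom. For the forming bond, the share of its change in bond order that C9-C6 has made at the transition state of the methyl member, 55%, and the share of its change in bond order that C6-C9 has made at the transition state of the hydroxy member, 55%, are about the same. For the bond that C6 gives up, the share of its change in bond order that C5-C6 has made at the transition state of the methyl member, 17%, and that at the transition state of the hydroxy member, 15%, are about the same. Within each member: at the transition state of the methyl member, C5-C6 is less advanced than C9-C6, and C6-C9 is further along than C5-C6 at the transition state of the hydroxy member. Then the bond across the ring from C6: the share of its change in bond order that C9-C8 has made at the transition state of the methyl member, 76%, and that at the transition state of the hydroxy member, 80%, are about the same. Again within each member, C9-C8 is further along than C5-C6 at the transition state of the methyl member, and at the transition state of the hydroxy member, C5-C6 is less advanced than C9-C8. On position, the transition state is central in both members.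

Charges on the ring atoms, member against member. At the substituted carbon, the charge on C6 at the transition state of the hydroxy member, 0.47 e, is more positive than that at the transition state of the methyl member, 0.32 e. At its methylene neighbour, the charge on C5 at the transition state of the methyl member, -0.33 e, and that at the transition state of the hydroxy member, -0.33 e, are about the same. For the imine carbon, the charge on C8 at the transition state of the methyl member, 0.37 e, and that at the transition state of the hydroxy member, 0.39 e, are about the same. C9 shows a charge of 0.13 e on C9 at the transition state of the methyl member and a charge of 0.11 e on C9 at the transition state of the hydroxy member.

Finally the product side of the step: the reaction energy in electronic energy at B3LYP-D3/TZVP in the gas phase (between the molecules of the two sides, each as the data set optimised it on its own) for the hydroxy member, 32.4 kcal/mol, is higher than that for the methyl member, 26.9 kcal/mol.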